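On seeing the two molecules, the forecaster pictured a single event in which the outer oxygen of the peracid would be handed to both carbons of the vinyl group. It reasoned that the hydroxyl proton would move to the carbonyl oxygen in the same event, and that the oxygen-oxygen bond would give way to release the acid.

How high a barrier was expected? The forecaster reasoned that the ring oxygen of the furan would push electron density through the ring into the vinyl group. It thought that an electrophilic oxygen would be drawn to such a double bond, so it expected a barrier at the low end of what peracid oxidations usually ask.

Which carbon would the oxygen reach for? The forecaster argued that positive charge building on the alkene would be carried best at the carbon next to the furan. It therefore expected the bond to the terminal carbon to be the tighter of the two new contacts at the saddle point.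

What of the proton? The forecaster thought that the proton transfer would trail the oxygen transfer, so the bond from the transferred oxygen to hydrogen should be stretched but still mostly there. The forecaster concluded that the transition state would be early, since it expected long forming bonds and a strongly exothermic oxidation.

Now the structures with their labels. The reaction is `c1coc([CH:2]=[CH2:3])c1.C[C:5](=[O:4])[O:8][OH:6]>>c1coc([C@@H:2]2[CH2:3][O:6]2)c1.C[C:5]([OH:4])=[O:8]`, and partner A is `[CH2:3]=[CH:2]c1ccco1`, which bears C2 and C3, and partner B is `C[C:5](=[O:4])[O:8][OH:6]`, which bears H6, O4, C5, O6 and O8. As drawn, C3-O6 and C2-O6 form and close the three-membered ring of the product. H6-O4 forms as well, while O6-H6 and O6-O8 break.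

Where does the oxygen stand at the saddle point? The optimised structure has a C3-O6 distance of 1.94 Å at the transition state. On this contact, the forecast of 2.02 Å for C3-O6 is 0.08 Å longer than the calculated value and counts as a hit. The other carbon comes next: C2-O6 at the transition state, 2.38 Å, is longer than C3-O6, 1.94 Å.

Where does the proton stand? The bond that holds it begins with an O6-H6 distance of 0.99 Å at the reactant end of the path, and the saddle point shows an O6-H6 distance of 1.00 Å at the transition state. The forecast of 1.05 Å for O6-H6 is 0.05 Å longer than the calculated value and counts as a hit. As for the oxygen that is to receive it, H6-O4 at the transition state, 1.68 Å, is longer than O6-H6, 1.00 Å.

What moves when the system crosses the top? The vibration there has a single imaginary frequency of 467i cm-1. Within it, of the stretching of the several forming and breaking bonds in the imaginary mode, C3-O6 makes up 48%, and of the stretching of the several forming and breaking bonds in the imaginary mode, O6-O8 makes up 33%. For the proton, of the stretching of the several forming and breaking bonds in the imaginary mode, O6-H6 makes up 0%.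

How is the sequence laid out along the whole path? In the calculation, the path runs in two stages through a single transition state, with no minimum between them. Among the two carbon-oxygen contacts, along the path C2-O6 lags behind C3-O6. For the peroxide link and the proton, along the path O6-O8 changes before O6-H6, and along the path H6-O4 and O6-H6 change together.

Which way does charge flow between the molecules? A word on conventions is needed here: the bond orders are of Wiberg's kind, in the IAO basis and the charges are IAO charges, at B3LYP-D3(BJ)/def2-SVP. By that count, partner A has given up 0.31 e of charge at the transition state. On the departing oxygen the calculation has -0.16 e on O8 at the reactant end of the path and -0.32 e on O8 at the transition state.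

What does the climb cost? For the energies, the level is ωB97M-V/def2-TZVP//B3LYP-D3(BJ)/def2-SVP in the gas phase and the energies are given in electronic energy, unless something else is named; a barrier is counted from the separated molecules. For the two partners, the 2.4 kcal/mol of electronic energy to distort partner A, the 24.6 kcal/mol of electronic energy to distort partner B and the electronic interaction energy of -15.6 kcal/mol between them add up to the barrier of 11.4 kcal/mol in electronic energy above the separated molecules at B3LYP-D3(BJ)/def2-SVP in the gas phase. The saddle point itself stands at a barrier of 24.3 kcal/mol in electronic energy above the separated molecules at ωB97M-V/def2-TZVP//B3LYP-D3(BJ)/def2-SVP in the gas phase. Concerning this height, the blind forecast of 14.0 kcal/mol for the barrier in electronic energy above the separated molecules at ωB97M-V/def2-TZVP//B3LYP-D3(BJ)/def2-SVP in the gas phase lies 10.3 kcal/mol under the calculated value. Beyond the top lies a reaction energy of -45.5 kcal/mol in electronic energy between the separate, relaxed molecules of the two sides at ωB97M-V/def2-TZVP//B3LYP-D3(BJ)/def2-SVP in the gas phase.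

How far have the bonds come at the top? For the peroxide link, O6-O8 stands at 47% of its change in bond order at the transition state, and for the terminal carbon, C3-O6 stands at 41% of its change in bond order. Over all five, the several forming and breaking bonds have made 24% of their change in bond order on average. As to the place of the saddle point on the path, the blind forecast that the transition state would be early holds: the transition state is early.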